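In `O=[N+]([O-])c1cccc(/[N:6]=[CH:4]/[CH:7]=[N+:5]=[N-:9])c1>>O=[N+]([O-])c1cccc(-[n:6]2[n:9][n:5][cH:7][cH:4]2)c1` the bond to make is N6-N9, and no bond has to be broken. As drawn, from left to right, this step is a ring closure of an alpha-diazoimine to a 1,2,3-triazole. The starting molecule is an open chain on a benzene ring. That ring carries a nitro group, and meta to it stands N6, the imine nitrogen. N6 is double-bonded to C4, a carbon bearing one hydrogen. C4 is joined by a single bond to C7, which also bears one hydrogen and is the carbon of the diazo group. That group runs on from C7 through N5, which carries a formal positive charge, to N9, the end nitrogen, which carries a formal negative charge and has no other neighbour. The two atoms that have to meet, N6 and N9, are the ends of the five-atom chain N6, C4, C7, N5, N9. The new N6-N9 bond closes a five-membered ring of N6, N9, N5, C7 and C4. In the alternating-bond drawing of that ring, N6-C4 and C7-N5 drop to single bonds and C4-C7 rises to a double bond. N6 now bears C4, N9 and the nitrophenyl ring, and the formal charges on N5 and N9 are gone. Barriers from the minimum at the reactant end of the path, in electronic energy, in the gas phase, on geometries optimised at B3LYP-D3(BJ)/def2-SVP. The barrier of this step: 12.5 kcal/mol at M06-2X/def2-TZVP; 10.0 kcal/mol at ωB97M-V/def2-TZVP; the move, -2.5 kcal/mol. The 35 steps of its class computed alike show -2.2 kcal/mol in the median for that change, eight of ten between -2.4 kcal/mol and -2.2 kcal/mol: this step lies under the lower end of that span. The barrier at ωB97M-V/def2-TZVP of a next step computed alike is estimated by its barrier at M06-2X/def2-TZVP with the class's median added, give or take 0.2 kcal/mol: in the class itself that held for eight of ten or more of the steps. This step's own barriers, 12.5 kcal/mol at M06-2X/def2-TZVP and 10.0 kcal/mol at ωB97M-V/def2-TZVP, differ by 2.5 kcal/mol; once the median is added the distance is 0.3 kcal/mol (the sum: 10.3 kcal/mol): outside the allowance. This step is one of the 35 steps counted.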